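This case concerns a single six-membered ring, `COC[C@H:8]1[CH:6]=[CH:2][CH2:5][N:9]=[N:4]1`. The ring holds four carbons and two nitrogens, and the two nitrogens, N9 and N4, are joined by a double bond. N4 is bonded to C8, the one ring carbon that carries a substituent, a methoxymethyl group. C8 is also a stereocentre. N9 is bonded to C5, a methylene carbon. The remaining ring bonds run from C8 to C6 and from C5 to C2, and C6 and C2 are joined by the ring's carbon-carbon double bond.

Two bonds break on either path, C8-N4 and C5-N9, and the nitrogen pair leaves as dinitrogen. The four remaining ring carbons become a diene: C8-C6 rises to a double bond, C2-C5 rises to a double bond, and C6-C2 drops to a single bond, while in the departing pair N4-N9 rises to a triple bond. For the E-alkene path, the labelled reaction is `COC[C@H:8]1[CH:6]=[CH:2][CH2:5][N:9]=[N:4]1>>COC/[CH:8]=[CH:6]/[CH:2]=[CH2:5].[N:9]#[N:4]`. The bonds that change are the same on both paths, and the two part only in the geometry at the C8-C6 double bond of the product: one path ends at the E-alkene `C=C/C=C/COC`, the other at the Z-alkene `C=C/C=C\COC`.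

The forecaster reasoned that the two paths would differ only in how the methoxymethyl group on C8 was oriented as the ring flattened. The forecaster argued that the group would point outward on the way to the E-alkene and inward on the way to the Z-alkene. An inward group should be pushed toward C5 and the inner face of the forming diene, and an outward group should avoid that contact. The forecaster assumed that the electronic effect of the group on the two breaking bonds would be the same on both paths, and that only the contact at C5 would set them apart. The forecaster expected that the E-alkene path would have the lower barrier, and that a definite gap would separate the two.

Energies are given in electronic energy at ωB97M-V/def2-TZVP//B3LYP-D3(BJ)/def2-SVP in the gas phase, unless something else is named, and a barrier is counted from the reactant at its lowest located minimum. On the order of the two barriers, the blind forecast that the E-alkene path would have the lower barrier holds: the barrier in electronic energy above the reactant at its lowest located minimum at ωB97M-V/def2-TZVP//B3LYP-D3(BJ)/def2-SVP in the gas phase on the Z-alkene path, 19.5 kcal/mol, is higher than that on the E-alkene path, 11.6 kcal/mol. As for the size of the separation, the blind forecast of 2.5 kcal/mol for the gap by which the E-alkene path would lie below the other, both barriers taken in electronic energy above the reactant at its lowest located minimum at ωB97M-V/def2-TZVP//B3LYP-D3(BJ)/def2-SVP in the gas phase, came out 5.4 kcal/mol too small.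

The transition states come next, where the two breaking bonds can be compared with each other. The bond orders are of Wiberg's kind, in the IAO basis and the charges are IAO charges, at B3LYP-D3(BJ)/def2-SVP. On the path to the E-alkene, the optimised geometry has lengths of 1.85 Å for C8-N4 and 1.80 Å for C5-N9 at the E-alkene transition state. In terms of progress, at the E-alkene transition state, C8-N4 and C5-N9 are about equally far along, and the E-alkene transition state is early. Turning to the other path, the optimised geometry shows lengths of 1.84 Å for C8-N4 and 1.88 Å for C5-N9 at the Z-alkene transition state. Here, at the Z-alkene transition state, C5-N9 and C8-N4 are about equally far along, and the Z-alkene transition state is central.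

On one energy scale, the barrier in electronic energy above the reactant at its lowest located minimum at ωB97M-V/def2-TZVP//B3LYP-D3(BJ)/def2-SVP in the gas phase of the Z-alkene path lies 7.9 kcal/mol above that of the E-alkene path. The E-alkene path is favoured over the Z-alkene path, of the paths computed. The two product sides can be compared as well: the reaction energy in electronic energy between the separate, relaxed molecules of the two sides at ωB97M-V/def2-TZVP//B3LYP-D3(BJ)/def2-SVP in the gas phase on the E-alkene path, -36.5 kcal/mol, is lower than that on the Z-alkene path, -34.9 kcal/mol. The level used for the geometries supplies barriers of its own: the barrier in electronic energy above the reactant at its lowest located minimum at B3LYP-D3(BJ)/def2-SVP in the gas phase on the Z-alkene path, 15.6 kcal/mol, is higher than that on the E-alkene path, 8.4 kcal/mol.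

Back at the saddle points, the comparison runs over distances and charges. The two paths are about the same in the C8-N4 distance, the charge on C8, the charge on C5, the charge on N9 and the charge on N4, all at the transition state. The distance still open is C5-N9: C5-N9 at the Z-alkene transition state, 1.88 Å, is longer than that bond at the E-alkene transition state, 1.80 Å. Does the barrier go along with the C5-N9 distance at the transition state?

In this pair the lower barrier in electronic energy above the reactant at its lowest located minimum at ωB97M-V/def2-TZVP//B3LYP-D3(BJ)/def2-SVP in the gas phase goes with the shorter C5-N9 distance at the transition state.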